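`C=[C:1](/[CH:8]=[N:3]/N)[CH2:2][CH3:6]`

Six atoms carry everything that happens here, and at the saddle point they close into a ring of six: C1, C2, C6, H6, N3 and C8. The starting material is `C=[C:1](/[CH:8]=[N:3]/N)[CH2:2][CH3:6]`. C1 holds an ethyl group, made of C2 and C6, and also the hydrazone carbon C8, which is doubly bonded to N3. H6 is one of the hydrogens on the methyl end C6.

Reading round the ring, H6 passes from carbon to nitrogen: C6-H6 breaks and N3-H6 forms. The link between the ethyl group and the rest of the molecule, C2-C1, breaks. C2-C6 rises to a double bond, which sets free ethylene, `C=C`. C1-C8 rises to a double bond, and C8-N3 drops to a single bond. C1 keeps its methylene group, so what remains is an allene that carries a hydrazine group, `C=C=CNN`. With labels the whole step is `C=[C:1](/[CH:8]=[N:3]/N)[CH2:2][CH3:6]>>[CH2:6]=[CH2:2].C=[C:1]=[CH:8][NH:3]N`.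

A chemist who meets a barrier for this step in a paper wants to know what the number depends on. How high is the climb to the six-membered saddle point? How does that figure differ when other levels are applied to the same structures? What does the dispersion term contribute?

A word on conventions comes before any energy: the level is B3LYP-D3(BJ)/def2-SVP in the gas phase and the energies are given in electronic energy, unless something else is named; a barrier is counted from the minimum at the reactant end of the path.

For the height of the saddle point, keeping the structures of the saddle point and of the minima on both sides as B3LYP-D3(BJ)/def2-SVP gave them, the barrier in electronic energy above the minimum at the reactant end of the path in the gas phase is 74.9 kcal/mol at B3LYP-D3(BJ)/def2-SVP, 75.8 kcal/mol at B3LYP/def2-SVP and 78.9 kcal/mol at ωB97M-V/def2-TZVP.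

Next come the energies of the two ends of the path. With the dispersion term left out, the calculation finds a reaction energy of 53.2 kcal/mol in electronic energy between the minima at the two ends of the path at B3LYP/def2-SVP//B3LYP-D3(BJ)/def2-SVP in the gas phase. The geometry's own level has a reaction energy of 54.8 kcal/mol in electronic energy between the minima at the two ends of the path at B3LYP-D3(BJ)/def2-SVP in the gas phase. The third level returns a reaction energy of 52.0 kcal/mol in electronic energy between the minima at the two ends of the path at ωB97M-V/def2-TZVP//B3LYP-D3(BJ)/def2-SVP in the gas phase.

Now the differences in the barrier against the geometry's own level. As for the dispersion term, at B3LYP-D3(BJ)/def2-SVP, in electronic energy, the D3(BJ) dispersion term moves the barrier, counted from the minimum at the reactant end of the path, by 0.9 kcal/mol, which counts as about the same. As for the third level, in electronic energy in the gas phase, the change from B3LYP-D3(BJ)/def2-SVP to ωB97M-V/def2-TZVP//B3LYP-D3(BJ)/def2-SVP raises the barrier, counted from the minimum at the reactant end of the path, by 4.0 kcal/mol.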